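`COCCC[C:7](C)([CH3:2])[Se@:3](C)=[O:4]>>COCCC[C:7](C)=[CH2:2].C[Se:3][OH:4]`

`C[Se@@:3](=[O:4])[C:7](C)(CCC(=O)C(F)(F)F)[CH3:2]>>C[Se:3][OH:4].C[C:7](CCC(=O)C(F)(F)F)=[CH2:2]`

The pair shown is made of two reactions of a single class: each time, from left to right as drawn, a selenoxide syn elimination.

The methoxymethyl member and the trifluoroacetyl member differ in one group: a methoxymethyl group in the former, a trifluoroacetyl group in the latter. On the left-hand side of each reaction stands one molecule, a selenoxide. Its C7 carries Se3, the methyl carbon C2 with its hydrogen H2, a further methyl group, and a carbon chain that ends in the changed group. Se3 bears a methyl group of its own and is drawn with a double bond to O4. On the right-hand side stand two molecules. One is an alkene in which C2 is a methylene end on C7, and C7 keeps the chain. The other is a small selenium compound: a methyl group on Se3, Se3 singly bonded to O4, and the former H2 on O4. The H2-O4 bond is new on the right-hand side. The H2-C2 bond and the C7-Se3 bond are gone. C2-C7 rises to a double bond, and the selenium-oxygen bond is drawn single where the left-hand side has it double. The changed group stands on none of these atoms and next to none of them. On both sides of each reaction, two methylene units separate it from C7.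

Only the kind of energy changes; level and medium stay B3LYP-D3(BJ)/def2-SVP and the gas phase; the same structures, optimised at B3LYP-D3(BJ)/def2-SVP, are used for both kinds of energy, and the harmonic frequencies come from that level; either member's reaction energy is a difference between the separate, relaxed molecules of the two sides: right-hand side less left-hand side; lower means further towards the negative; at 1.0 kcal/mol or less apart, two reaction energies are too close to call; each free energy is that of ideal gases at 1 atm and 298.15 K; where one molecule becomes two, vibration is traded for the free motion of a further molecule, and the entropy so gained puts the reaction energy in free energy below the electronic one. In electronic energy, 5.8 kcal/mol is computed as the reaction energy of the methoxymethyl member, 3.9 kcal/mol as that of the trifluoroacetyl member; the difference comes to 1.9 kcal/mol, and the lower value belongs to the trifluoroacetyl member. The reaction energies in free energy are -12.1 kcal/mol (the methoxymethyl member) and -10.1 kcal/mol (the trifluoroacetyl member), so that the methoxymethyl member lies 2.0 kcal/mol lower. On paper, the trifluoroacetyl member's reaction forwards and the methoxymethyl member's backwards add up to an exchange, whose energy is the trifluoroacetyl member's reaction energy less the methoxymethyl member's. From electronic energy to free energy, -17.9 kcal/mol is the shift of the methoxymethyl member's reaction energy and -14.0 kcal/mol that of the trifluoroacetyl member's; the difference reads -1.9 kcal/mol in electronic energy and +2.0 kcal/mol in free energy and so changes by 3.9 kcal/mol. For this class the count runs over 67 pairs, which draw on 71 reactions: 0.7 kcal/mol is the median size of a difference's change, 15.4 kcal/mol that of a reaction energy's shift; in eight pairs out of ten the change is 1.5 kcal/mol or less; a lower member can be named in electronic energy in 49 pairs: in free energy the same member is lower in 42, the other in 1, and the call is too close in 6; this pair was itself counted for the class. In the case of one more pair from this class, estimate the difference in free energy by the one in electronic energy; eight times out of ten the two lie within 1.5 kcal/mol; in 42 of the 49 ranked pairs the lower member stays the same; one reaction energy alone shifts by 15.4 kcal/mol in the median, at least double the 0.7 kcal/mol of a difference; what is measured is the change of the kind of energy, not the error of the harmonic treatment. In this pair the difference changes by 3.9 kcal/mol, outside the rule's 1.5 kcal/mol; in electronic energy the lower reaction energy belongs to the trifluoroacetyl member, in free energy to the methoxymethyl member.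

How often such an estimate holds was counted on some computed cases of the class; for further cases it may hold less often.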